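Which bonds change in the step below, how high is its barrier, and where along its path does the transition state lie?

Answer. In `Fc1ccccc1[C:6]#[N+:7][S-:4]`, C6 carries a benzene ring with a fluorine on the ring carbon next to the point of attachment. C6 is triply bonded to N7, which bears the positive formal charge, and N7 is bonded to S4, which bears the negative one. S4 stands at the end of that chain, bonded to N7 alone. In `COC(=O)[CH:3]=[CH2:2]`, C3 carries the ester group and one hydrogen and is doubly bonded to C2, a methylene end that carries only hydrogens besides C3.

The whole step as drawn is `Fc1ccccc1[C:6]#[N+:7][S-:4].COC(=O)[CH:3]=[CH2:2]>>COC(=O)[C@H:3]1[C:6](c2ccccc2F)=[N:7][S:4][CH2:2]1`.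

The step drawn here, read from left to right, is a 1,3-dipolar cycloaddition of a nitrile sulfide to an alkene.

Reading the two sides against each other gives the bonds. C6-C3 forms and S4-C2 forms, which makes two new bonds. C3-C2 drops to a single bond. C6-N7 is drawn triple on the left and double on the right. The product `COC(=O)[C@@H:3]1[CH2:2][S:4][N:7]=[C:6]1c1ccccc1F` is drawn with a five-membered ring of three carbons, one nitrogen and one sulfur. In that ring N7 and S4 stay bonded to each other, C2 stands between S4 and C3, and the ester group and the fluorophenyl ring sit on the neighbouring carbons C3 and C6.

That leaves the path itself. Where on it does the transition state lie, and how high is it? In how many stages does the path run? Do C6-C3 and S4-C2 change together or one after the other?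

Energies are given in electronic energy at B3LYP-D3(BJ)/def2-SVP in the gas phase, unless something else is named, and a barrier is counted from the complex of the two partners. Bond orders are Wiberg bond orders in the IAO basis.

The pairs to watch are C6 with C3 and S4 with C2, the atoms that end up bonded to each other in the ring. In the calculation, at 3% of the stretch of the path in which the bonds change the electronic energy at B3LYP-D3(BJ)/def2-SVP in the gas phase is 3.5 kcal/mol above the complex of the two partners, with C6-C3 at 2.77 Å (bond order 0.04), S4-C2 at 2.88 Å (0.10).

Now the saddle point of the path. The transition state lies at 40% of the stretch of the path in which the bonds change. The climb to it comes out as a 9.1 kcal/mol barrier in electronic energy above the complex of the two partners at B3LYP-D3(BJ)/def2-SVP in the gas phase, set beside a 10.6 kcal/mol barrier in electronic energy above the complex of the two partners at ωB97M-V/def2-TZVP//B3LYP-D3(BJ)/def2-SVP in the gas phase. Judged by how far the bond changes have come, the transition state is early.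

Then the count of stages: the path runs in one stage.

As for the sequence of the two new bonds, C6-C3 reaches half of its change at 57% of the stretch of the path in which the bonds change, and S4-C2 reaches half of its change at 51% of that stretch.

The same two pairs of atoms deserve one more look, now on the product side of the saddle point. Along the computed path, at 99% of the stretch of the path in which the bonds change the electronic energy at B3LYP-D3(BJ)/def2-SVP in the gas phase is 26.1 kcal/mol below the complex of the two partners, with C6-C3 at 1.59 Å (bond order 0.91), S4-C2 at 1.98 Å (0.92). The point at 99% of that stretch is not the path's end: its energy stands 7.2 kcal/mol above the minimum at the product end of the path. The step has a -33.3 kcal/mol reaction energy in electronic energy between the minima at the two ends of the path at B3LYP-D3(BJ)/def2-SVP in the gas phase. This step's reaction energy is better taken from ωB97M-V/def2-TZVP, which on the same geometries gives -43.4 kcal/mol.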